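`[H]/N=C(/C)[C:3](=C)[CH2:4]/[C:9](=N/[H])[NH2:8]`

C3-N8, C4-C3 and C9-N8 are the bonds to be made and broken in this reaction: `[H]/N=C(/C)[C:3](=C)[CH2:4]/[C:9](=N/[H])[NH2:8]>>N=[C:9]=[CH2:4].[H]/N=C(/C)[C:3](=C)[NH2:8]`. In this step, as in every member of its class, a carbon-nitrogen bond forms, a carbon-carbon bond breaks, a carbon-nitrogen bond breaks and a carbon-carbon single bond becomes a double bond; the members are steps that start from one molecule, all from two public data sets and recomputed here. For the class it counts which bonds change and which of them share an atom, nothing else in the molecule; no member has more than 10 non-hydrogen atoms.

The starting material is one open-chain molecule with no formal charge on any atom. At one end sits an amidine: C9 carries the amino nitrogen N8, a doubly bonded imine nitrogen with its hydrogen, and the methylene carbon C4. C4 bears two hydrogens and joins C9 to C3. C3 carries a terminal methylene group through a carbon-carbon double bond and, as its third substituent, an imine carbon that bears a methyl group and an imine nitrogen with its hydrogen. C3-N8 forms. C4-C3 breaks, and C9-N8 breaks in the same step. C4-C9 rises to a double bond. At the saddle point the reacting atoms C3, C4, C9 and N8 form a ring of four atoms. The step gives two molecules. One is the parent ketenimine, in which C9 has double bonds to C4 and to its imine nitrogen. In the other, C3 bears the amino nitrogen N8 where C4 stood.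

In this class one molecule passes through the saddle point; level, geometries and harmonic frequencies: B3LYP-D3(BJ)/def2-SVP; an ideal gas, 298.15 K, 1 atm; barriers count from the minimum at the reactant end of the path. The Gibbs free energy of activation is the electronic barrier plus the changes in zero-point energy and thermal enthalpy, plus the entropy term, which is minus the temperature times the change in entropy. -2.6 kcal/mol: that is the correction of this step, whose barrier is 92.8 kcal/mol in electronic energy and 90.2 kcal/mol in free energy. Counted over 387 of the class's steps, the correction has a median of -1.9 kcal/mol; the middle four fifths reach from -3.4 kcal/mol to -0.8 kcal/mol; the step told here lies inside that range. An estimate for a further step of the class: its electronic barrier with 1.9 kcal/mol taken off, give or take 1.5 kcal/mol; at least four counted steps in five bear that out. Here: 92.8 kcal/mol less 1.9 kcal/mol leaves 90.9 kcal/mol, against 90.2 kcal/mol computed: 0.7 kcal/mol apart, inside the margin.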